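How high is the barrier in this step? I turn to the drawing.

`COc1sc(-c2cc[nH]n2)c2c1[C:1](=[O:5])CC(C)(C)C2.[RuH2:3]<-1<-2(<-[C-]#[O+])<-[P](CC[NH:6]1CC[P]2(C)C)(C)C>>COc1sc(-c2cc[nH]n2)c2c1[C@@H:1]([O-:5])CC(C)(C)C2.[RuH+:3]<-1<-2(<-[NH:6](CC[P]2(C)C)CC[P]1(C)C)<-[C-]#[O+]`

As drawn, the step is a hydride transfer from ruthenium to a carbonyl carbon, which gives an ion pair. The two molecules make up a single complex at the start. Behind the coordinates and energies stands the neural network potential OrbMol v2. At the start Ru3 carries carbon monoxide and an amine pincer with two dimethylphosphino arms. I also find two hydrides on Ru3, and H3 is one of them. H6 sits on N6, the amine nitrogen of the pincer. The partner is a ketone, with C1 bonded to O5 inside a six-membered ring. Two methyl groups sit on one carbon of that ring. It is fused to a five-membered ring with sulfur, which carries a methoxy group and a further ring with two nitrogens. This is a single step of the cycle, from a complex treated as formed. In the drawing C1-H3 forms, and Ru3-H3 breaks.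

The forecaster was given the drawing, the kind of step, the method and a note on the starting form, and no number. The forecaster judged that the two hydrides on the metal weakened each other, which left H3 loosely held and strongly hydridic, and that the electron-rich phosphino arms added push while carbon monoxide withdrew only part of it. It reasoned that the ketone was a poor acceptor, as the methoxy group pushed electrons through the sulfur ring towards C1 and conjugation was lost when C1 pyramidalised. It judged the methyl groups on the pincer small enough to leave the ketone easy access, and it took the ring methyl groups and the nitrogen ring to be too remote to matter. It expected H6 to give the decisive help, holding O5 by a hydrogen bond from the start and tightening as charge built, with no proton transfer in this step. It reasoned that separating the charges was costly, yet the tight pair and the alkoxide lying near the vacated site on the cationic metal recovered most of that cost, leaving a mildly uphill step. It judged that the strong donor and the poor acceptor roughly offset each other in the barrier. It expected the top of the barrier to come slightly early to central.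

Now for the calculation itself. OrbMol v2 approximates ωB97M-V/def2-TZVPD, and a small network taught at that level on similar steps corrected its electronic energies. The electronic energies contain no zero-point energy, while a hydrogen moves in this step. Energies are gas-phase electronic energy, measured from the first minimum. That answers my opening question: the computation finds an activation barrier of 11.7 kcal/mol. The start is one located arrangement of the partners, in one conformer, which need not be the lowest. The step ends 8.5 kcal/mol above its start. I set the forecast beside these energies. The guess of 13.0 kcal/mol for the barrier proved 1.3 kcal/mol too high. The guess for end minus start, 5.0 kcal/mol, came out 3.5 kcal/mol too low.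

Next I go to the moving hydrogen. At the top of the barrier C1-H3 comes to 1.56 Å, and Ru3-H3 stands at 1.76 Å at the top of the barrier. The guess of 1.55 Å for C1-H3 in the transition state came out 0.01 Å too short. The guess of 1.85 Å for Ru3-H3 in the transition state ended up 0.09 Å too long. At the top of the barrier the angle Ru3-H3-C1 comes to 143°. I check the other atoms too. At the top of the barrier O5-C1 is 1.26 Å. Ru3-N6 comes to 2.20 Å at the top of the barrier. Then I follow H6. O5···H6 is 2.00 Å at the top of the barrier, and N6-H6 is 1.03 Å at the top of the barrier. The angle N6-H6-O5 measures 131° at the top of the barrier. In the final form C1 carries the former H3, O5 bears the negative charge, and Ru3 bears the positive charge. The step ends at an ion pair, in which O5 is held by H6 on N6. The drawing leaves it out, but at the end H3 is still held by Ru3 as well. No bond lengths are given for the start and the end, as too few were checked.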